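Notes to self, groups before anything else. In `C[C:3]1=[C:8](Cc2ccccc2)[C:4](=O)[C:2](=[O:5])[N:1]1C` N1 carries a methyl group, C3 next to it carries another methyl group, and C8 carries a benzyl group, bonded through its methylene end. C2 and C4 carry no carbon substituent outside the ring: each is a carbonyl carbon, C2 with O5 and C4 with an oxygen that has no label. These two carbonyl carbons are bonded to each other, and C2 is also bonded to N1. The ring as drawn has five atoms, in the order N1, C2, C4, C8, C3, and its one ring double bond joins C3 and C8.

The whole reaction as drawn: `C[C:3]1=[C:8](Cc2ccccc2)[C:4](=O)[C:2](=[O:5])[N:1]1C>>C/[C:3]([C:8](Cc1ccccc1)=[C:4]=O)=[N:1]\C.[C-:2]#[O+:5]`.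

The step drawn here, read from left to right, is a loss of carbon monoxide from a pyrrole-2,3-dione to an imidoylketene.

Two bonds break, N1-C2 and C2-C4, and both of them are bonds to C2. C2 and O5 leave the ring as one unit, and no new connection between atoms appears. C2-O5, a double bond in the ring compound, is the triple bond of `[C-:2]#[O+:5]`, drawn with a formal minus charge on C2 and a formal plus charge on O5. What remains of the ring is the open chain `C/[N:1]=[C:3](\C)[C:8](=[C:4]=O)Cc1ccccc1`. In it, N1-C3 rises to a double bond, which gives an imine unit. C8-C3 drops to a single bond. C4-C8 rises to a double bond, and C4 now bears two double bonds, one to C8 and one to its oxygen. The two methyl groups and the benzyl group stay on the atoms that carried them, and no hydrogen changes place.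

Gas phase, electronic energies, barriers from the reactant at its lowest located minimum; the geometries come from B3LYP-D3(BJ)/def2-SVP. Between M06-2X/def2-TZVP and ωB97M-V/def2-TZVP this step's barrier moves by +0.1 kcal/mol: from 47.6 kcal/mol to 47.7 kcal/mol. That move has a median of +0.1 kcal/mol in its class (176 steps computed alike) and runs from -0.3 kcal/mol to +0.5 kcal/mol in eight of ten: this step lies inside that span. The class's median move, +0.1 kcal/mol, is small: what counts on a next step of this class computed alike is the allowance: the barrier at M06-2X/def2-TZVP with the median added came within 0.4 kcal/mol of the barrier at ωB97M-V/def2-TZVP in eight of ten or more of these steps. On this step itself 47.6 kcal/mol with the median added gives 47.7 kcal/mol, 0.0 kcal/mol from the 47.7 kcal/mol at ωB97M-V/def2-TZVP: within that allowance; with nothing added the two barriers lie 0.1 kcal/mol apart; this step is itself among the 176 steps counted.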